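Bonds to make and break in `C[N+:1](=[CH2:7])[C-:3](C(F)(F)F)[C:4](CC#N)=[O:6]>>C[N:1]1[CH2:7][O:6][C:4](CC#N)=[C:3]1C(F)(F)F`: C7-O6 forms, and the list of bonds to break is empty. The step drawn here, read from left to right, is a ring closure of an acyl azomethine ylide to a 4-oxazoline. Left side first. N1 has the formal plus charge and carries a methyl group, a double bond to C7 and a single bond to C3. C7 is a methylene end with two hydrogens on it. C3 has the formal minus charge and carries a trifluoromethyl group and the acyl carbon C4. C4 holds a cyanomethyl group and the carbonyl oxygen O6, which is bonded to C4 alone on this side. The closure joins that oxygen to the methylene end. The drawn bond orders change as well: N1-C7 drops to a single bond, C4-O6 drops to a single bond, and C3-C4 rises to a double bond. The right side is a neutral five-membered ring, read round as N1, C7, O6, C4, C3, with both formal charges gone. The geometries are those optimised in the gas phase, and a solvent model enters by single-point energies on them; all barriers rest on electronic energies from B3LYP-D3(BJ)/def2-SVP; a barrier is counted from the reactant at its lowest located minimum. This step's barrier is 7.1 kcal/mol in a conductor-like polarizable continuum model of acetonitrile and 6.2 kcal/mol in the SMD (solvation model based on density) continuum model of acetonitrile: a change of -0.9 kcal/mol. Looking at all 43 counted steps of this class, the shift of the barrier has -0.5 kcal/mol as its median and -0.7 kcal/mol to -0.4 kcal/mol as the span of eight in ten; this step, itself counted, lies below that span. As for a further step of this class, take 0.5 kcal/mol off its barrier in the conductor-like model of acetonitrile to estimate the one in the SMD model of acetonitrile; that estimate has a margin of 0.2 kcal/mol, the farthest that the span runs from its median; the margin is as wide as the shift scatters in the class and says nothing of a model's accuracy. On the present step 7.1 kcal/mol less 0.5 kcal/mol comes out at 6.6 kcal/mol, while the SMD model of acetonitrile gives 6.2 kcal/mol; the gap, 0.4 kcal/mol, lies outside the margin; with nothing taken off the gap would be 0.9 kcal/mol.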